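Start with what sits on the reacting atoms of the reaction as drawn: `[CH2:8]=[S+:4][O-:2].C[C:5]#[C:6]c1cccc([N+](=O)[O-])c1>>C[C:5]1=[C:6](c2cccc([N+](=O)[O-])c2)[CH2:8][S:4][O:2]1`. The step drawn here, read from left to right, is a 1,3-dipolar cycloaddition of a sulfine (a thiocarbonyl oxide) to an alkyne.

What do you see on the left? In `[CH2:8]=[S+:4][O-:2]` the carbon C8 carries two hydrogen atoms and a double bond to S4. S4 bears the formal positive charge and a single bond to O2, and O2 bears the formal negative charge. So this molecule is a chain of three heavy atoms, with C8 and O2 as its two ends.

And the alkyne? In `C[C:5]#[C:6]c1cccc([N+](=O)[O-])c1` C5 and C6 are joined by the triple bond. C5 carries a methyl group. C6 carries a phenyl ring, and that ring has a nitro group in the meta position to the alkyne carbon. So the two alkyne carbons bear different groups.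

Which end meets which? Read it off the labels. C8 bonds to C6, the carbon with the phenyl ring, and O2 bonds to C5, the carbon with the methyl group. Two new bonds, then: C8-C6 forms and O2-C5 forms. In the same step C8-S4 drops to a single bond and C6-C5 drops to a double bond. S4-O2 is drawn single on both sides.

What is new in `C[C:5]1=[C:6](c2cccc([N+](=O)[O-])c2)[CH2:8][S:4][O:2]1`? A ring of five atoms closes through O2, C5, C6, C8 and S4, and the formal charges are gone. C5 now bears the methyl group and O2, C6 bears the phenyl ring and C8, and the ring's double bond joins C5 and C6.

Counted from the separated molecules: electronic energies, gas phase, geometries from B3LYP-D3(BJ)/def2-SVP throughout. 20.5 kcal/mol at B3LYP/def2-SVP, 12.8 kcal/mol at B3LYP-D3(BJ)/def2-SVP: this step's barrier moves by -7.7 kcal/mol between the two. For that change the class's median is -8.9 kcal/mol over 511 steps computed alike; eight of ten lie between -10.6 kcal/mol and -6.8 kcal/mol; this step lies inside that span. Add the class's median to a barrier at B3LYP/def2-SVP: in eight of ten or more of these steps the sum lay within 2.1 kcal/mol of the barrier at B3LYP-D3(BJ)/def2-SVP; on a next step of the class allow for as much. For this step the sum is 11.6 kcal/mol and the barrier at B3LYP-D3(BJ)/def2-SVP 12.8 kcal/mol: 1.2 kcal/mol apart, within the allowance. The def2-SVP basis is too small for the bonds of oxidised sulfur. On the same geometries the more reliable ωB97M-V/def2-TZVP gives this step a barrier of 22.5 kcal/mol.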